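The two reactants are four-membered lactones, `CN(C)C(=O)[C@@H:4]1[CH2:7][O:2][C:1]1=O` and `O=[C:1]1[O:2][CH2:7][C@H:4]1c1ccccn1`, built on the same ring: the carbonyl carbon C1, the ring oxygen O2, the methylene carbon C7 and the ring carbon C4, which carries one hydrogen and the group that varies. That group is dimethylcarbamoyl in the first reactant and 2-pyridyl in the second. The change sits directly on a reacting atom. In `CN(C)C(=O)[C@@H:4]1[CH2:7][O:2][C:1]1=O>>CN(C)C(=O)[CH:4]=[C:1]=O.[CH2:7]=[O:2]` and in `O=[C:1]1[O:2][CH2:7][C@H:4]1c1ccccn1>>O=[C:1]=[CH:4]c1ccccn1.[O:2]=[CH2:7]`, C4-C7 breaks and O2-C1 breaks. C7 and O2 leave as formaldehyde, while C4 and C1 stay joined in a ketene.

The forecaster pictured the step as the reverse of a ketene closing onto an aldehyde. The forecaster reasoned that C4-C7 would lengthen most while O2 stayed partly held to C1. That should leave negative character on C4, shared with the C1 carbonyl in an enolate-like unit. The forecaster argued that a group on C4 accepting electron density through conjugation would lower the barrier. The dimethylcarbamoyl group would spread the charge over two carbonyl groups. The 2-pyridyl group should also help, but its ring would have to give up some aromatic character to take on charge. The forecaster concluded that the dimethylcarbamoyl lactone would open with the lower barrier by a clear margin.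

What follows is electronic energy at ωB97M-V/def2-TZVP on geometries from B3LYP-D3(BJ)/def2-SVP in the gas phase wherever nothing else is named, with each barrier counted from the reactant at its lowest located minimum. On the order of the two members, the blind forecast that the dimethylcarbamoyl member would have the lower barrier does not hold: the barrier in electronic energy above the reactant at its lowest located minimum at ωB97M-V/def2-TZVP//B3LYP-D3(BJ)/def2-SVP in the gas phase for the dimethylcarbamoyl member, 63.1 kcal/mol, is higher than that for the 2-pyridyl member, 59.0 kcal/mol. The blind forecast of 2.5 kcal/mol for the gap by which the dimethylcarbamoyl member would lie below the other, both barriers taken in electronic energy above the reactant at its lowest located minimum at ωB97M-V/def2-TZVP//B3LYP-D3(BJ)/def2-SVP in the gas phase, came out 6.6 kcal/mol too large. In the calculation, the barrier in electronic energy above the reactant at its lowest located minimum at ωB97M-V/def2-TZVP//B3LYP-D3(BJ)/def2-SVP in the gas phase of the dimethylcarbamoyl member lies 4.1 kcal/mol above that of the 2-pyridyl member.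

The group stands on C4, and C4-C7 ties that atom to the methylene end of the ring. This is the bond to look at next. C4-C7 at the transition state of the 2-pyridyl member, 2.50 Å, is longer than that bond at the transition state of the dimethylcarbamoyl member, 2.38 Å. On the oxygen side of the ring, O2-C1 at the transition state of the dimethylcarbamoyl member, 1.63 Å, is longer than that bond at the transition state of the 2-pyridyl member, 1.59 Å. Bond orders are Wiberg bond orders in the IAO basis, at B3LYP-D3(BJ)/def2-SVP. Within the 2-pyridyl member, the two breaking bonds compare directly: at the transition state of the 2-pyridyl member, C4-C7 is further along than O2-C1. The other member gives its own account: C4-C7 is further along than O2-C1 at the transition state of the dimethylcarbamoyl member. How evenly the two bonds change is a further question, and here the synchronicity at the transition state of the 2-pyridyl member, 0.73, is smaller than that at the transition state of the dimethylcarbamoyl member, 0.81. The mean share of their change in bond order that the two breaking bonds have made at the transition state of the 2-pyridyl member, 56%, and that at the transition state of the dimethylcarbamoyl member, 56%, are about the same. As for the place of the saddle point on the path, the transition state is central in both members. The step ends at formaldehyde and the ketene, and the reaction energy in electronic energy between the separate, relaxed molecules of the two sides at ωB97M-V/def2-TZVP//B3LYP-D3(BJ)/def2-SVP in the gas phase for the 2-pyridyl member, 33.9 kcal/mol, and that for the dimethylcarbamoyl member, 34.6 kcal/mol, are about the same.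

One more comparison of the barriers remains. The barrier in electronic energy above the reactant at its lowest located minimum at B3LYP-D3(BJ)/def2-SVP in the gas phase for the 2-pyridyl member, 50.9 kcal/mol, is lower than that for the dimethylcarbamoyl member, 58.3 kcal/mol.

Does the C4-C7 distance at the transition state go along with the barrier here?

In this pair the lower barrier in electronic energy above the reactant at its lowest located minimum at ωB97M-V/def2-TZVP//B3LYP-D3(BJ)/def2-SVP in the gas phase goes with the longer C4-C7 distance at the transition state.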